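`CC(C)CC[C@:5]1([N:2](C)C)[N:6]=[N:3]1`

Bonds to sort out, by label: C5-N6 and C5-N3, in `CC(C)CC[C@:5]1([N:2](C)C)[N:6]=[N:3]1>>CC(C)CC[C:5][N:2](C)C.[N:6]#[N:3]`. The step drawn here, read from left to right, is a loss of dinitrogen from a diazirine to a carbene.

Left side: one molecule, `CC(C)CC[C:5]1([N:2](C)C)[N:6]=[N:3]1`. Its ring has three atoms, C5, N6 and N3, with a double bond drawn between N6 and N3 and a single bond from C5 to each nitrogen. Outside the ring, C5 carries two substituents: the dimethylamino group, attached through its nitrogen N2, and an isopentyl chain, attached through a methylene carbon. That gives C5 four bonded neighbours and no hydrogen.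

Right side: two separate molecules. One is `CC(C)CC[C:5][N:2](C)C`, in which C5 has just two neighbours, N2 and the methylene carbon, and is drawn with no hydrogen. The other is `[N:6]#[N:3]`, made of N6 and N3 alone, with a triple bond drawn between them. On the right, C5-N6 and C5-N3 are gone, and the ring is gone with them. No pair of atoms is bonded on the right that was unbonded on the left, so the drawing has two bonds to break and none to make.

Each reaction energy is taken between the separate, relaxed molecules of the two sides; the energies are electronic, in the gas phase; the two levels differ in how the energy is computed, not in the structures: the geometries are those of B3LYP-D3(BJ)/def2-SVP. At B3LYP/def2-SVP this step's reaction energy is -18.7 kcal/mol; at B3LYP-D3(BJ)/def2-SVP it is -13.4 kcal/mol, a shift of +5.3 kcal/mol. For this class (107 counted steps), the median shift is +3.3 kcal/mol, with eight of ten between +2.5 kcal/mol and +4.5 kcal/mol; this step, one of those counted, lies over that span. With a further step of this class in hand, add 3.3 kcal/mol to its reaction energy at B3LYP/def2-SVP to estimate the one at B3LYP-D3(BJ)/def2-SVP, usually to within 1.2 kcal/mol, that span's farthest reach from its median; such a margin covers the move from one level to the other and says nothing of the error left at the second. For this step the rule yields -18.7 kcal/mol plus 3.3 kcal/mol, that is -15.4 kcal/mol; the value computed at B3LYP-D3(BJ)/def2-SVP is -13.4 kcal/mol; the difference, 2.0 kcal/mol, is outside the margin.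

How often such an estimate holds was counted on some computed cases of the class; for further cases it may hold less often.

For steps of this kind the more reliable ωB97M-V/def2-TZVP puts the reaction energy about 6 kcal/mol lower than B3LYP-D3(BJ)/def2-SVP does, which would make it about -19 kcal/mol for this step.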